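`Fc1ccccc1[C:8]1=[CH:6][CH2:7][S:9][CH:2]=[CH:4]1`

The ortho-fluorophenyl group sits on C8, a ring carbon with a double bond to C6, and its fluorine stands on the aryl carbon next to the point of attachment. C7 is the ring's methylene carbon and is bonded to S9; C6, C4 and C2 carry one hydrogen each. Written with labels, the step is `Fc1ccccc1[C:8]1=[CH:6][CH2:7][S:9][CH:2]=[CH:4]1>>Fc1ccccc1/[C:8]([CH:6]=[CH2:7])=[CH:4]/[CH:2]=[S:9]`. The step drawn here, read from left to right, is a six-electron ring opening of a 2H-thiopyran, in which the bond from sulfur to the saturated ring carbon breaks, to an open-chain thiocarbonyl compound with a cis middle double bond. The reactant is a six-membered ring of five carbons and one sulfur, with a second double bond at C4-C2, and the aryl group is its one substituent. The product is an open chain with S9 at one end and C7 at the other, and the aryl group stands on C8, an inner carbon of that chain. S9-C7 breaks, and this is the bond that held the ring shut. No pair of atoms becomes bonded that was apart in the reactant. Along the chain the drawn bonds change as follows: C7-C6 rises to a double bond, C6-C8 drops to a single bond, C8-C4 rises to a double bond, C4-C2 drops to a single bond, and S9-C2 rises to a double bond. On the product side, C2 is the sole neighbour of S9, and C6 is the sole carbon neighbour of C7. For both reaction energies the reactant side's energy is taken off the product side's: a difference between the reactant and the product, each at its lowest located minimum; the level is B3LYP-D3(BJ)/def2-SVP in the gas phase, for geometries and harmonic frequencies too; throughout this class one molecule becomes another. A correction of -1.1 kcal/mol leads from this step's reaction energy of 14.7 kcal/mol in electronic energy to 13.6 kcal/mol with zero-point energy. Zero-point energy is what vibrations hold even at absolute zero; as many molecules leave as entered, and what changes is how stiff the vibrations are. Taking every class together, over 14,077 computed steps in which one molecule becomes another, none larger than 26 non-hydrogen atoms, around a median of 0.0 kcal/mol, four in five of the corrections lie from -0.9 kcal/mol to +1.8 kcal/mol; a step of an unknown class can go by its electronic reaction energy alone, give or take 1.8 kcal/mol. Within the class, over 290 counted steps, the correction has its median at -1.0 kcal/mol; -1.2 kcal/mol to -0.8 kcal/mol holds four of five; this step lies inside that range. With the class known, take 1.0 kcal/mol off a further step's electronic reaction energy to get the one with zero-point energy, with a margin of 0.2 kcal/mol, as far as that range reaches from the median; both margins are on the correction between the two kinds of energy, neither on the level's own error. Here the rule by the count of molecules leaves 14.7 kcal/mol as it stands, and the calculation gives 13.6 kcal/mol: a gap of 1.1 kcal/mol, inside that rule's margin of 1.8 kcal/mol. The class's rule yields 14.7 kcal/mol less 1.0 kcal/mol, that is 13.7 kcal/mol, and leaves 0.1 kcal/mol to the computed 13.6 kcal/mol: inside the class's margin of 0.2 kcal/mol; of the two the class's rule lands nearer.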